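`C[c:9]1[n:8][n:1](-c2cccnc2)[c:7](=O)[o:6]1`

A methyl group sits on C9 and a pyridine ring sits on N1 in `C[c:9]1[n:8][n:1](-c2cccnc2)[c:7](=O)[o:6]1>>C[C:9]#[N+:8][N-:1]c1cccnc1.O=[C:7]=[O:6]`. As drawn, from left to right, this step is a loss of carbon dioxide from a 1,3,4-oxadiazol-2(3H)-one to a nitrile imine.

What does the reactant look like around those groups? The reactant `C[c:9]1[n:8][n:1](-c2cccnc2)[c:7](=O)[o:6]1` is one molecule built on a five-membered ring, closed through C9, N8, N1, C7 and O6. C9 carries the methyl group and is bonded to N8 and O6. N1 carries the pyridine ring, attached through a carbon two bonds from the pyridine nitrogen, and is bonded to N8 and C7. C7 carries the carbonyl oxygen, which bears no label, and stands between N1 and O6. N8 carries no substituent, and O6 is the ring oxygen.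

Which bonds break? Two do, C9-O6 and N1-C7, and both belong to the ring. The two breaks cut out the pair C7 and O6, with the carbonyl oxygen still on C7.

What do the two fragments hold? The pair leaves as `O=[C:7]=[O:6]`, where C7-O6 is a double bond and C7 bears its two oxygens. The other fragment is the open chain `C[C:9]#[N+:8][N-:1]c1cccnc1`. In it C9-N8 is a triple bond, with the methyl group still on C9. N8 bears a formal positive charge, and N1 bears a formal negative charge beside the pyridine ring. N8-N1 is drawn as a single bond on both sides of the arrow.

Electronic energies in the gas phase, barriers from the reactant at its lowest located minimum; both levels on geometries from B3LYP-D3(BJ)/def2-SVP. 53.0 kcal/mol at B3LYP/def2-SVP, 53.1 kcal/mol at B3LYP-D3(BJ)/def2-SVP: this step's barrier moves by +0.1 kcal/mol between the two. Over 82 steps of the class, computed alike, that change has a median of +0.1 kcal/mol; its middle eight tenths run from -0.2 kcal/mol to +0.2 kcal/mol: this step lies inside that span. The class's median move, +0.1 kcal/mol, is small: what counts on a next step of this class computed alike is the allowance: the barrier at B3LYP/def2-SVP with the median added came within 0.3 kcal/mol of the barrier at B3LYP-D3(BJ)/def2-SVP in eight of ten or more of these steps. On this step itself 53.0 kcal/mol with the median added gives 53.1 kcal/mol, 0.0 kcal/mol from the 53.1 kcal/mol at B3LYP-D3(BJ)/def2-SVP: within that allowance; taken as it is, the barrier at B3LYP/def2-SVP misses that at B3LYP-D3(BJ)/def2-SVP by 0.1 kcal/mol; this step is one of the 82 steps counted.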